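`F/[CH:3]=[CH:6]/[CH:9]=[CH2:7].C1CC1[CH:8]=[O:2]`

Two bonds have to be made: C3-C8 forms between the fluorine-bearing end of the diene `[CH2:7]=[CH:9]/[CH:6]=[CH:3]/F` and the carbonyl carbon of the aldehyde `[O:2]=[CH:8]C1CC1`, and C7-O2 forms between the methylene end of the diene and the carbonyl oxygen. No bond breaks outright. Within the diene, C3-C6 drops to a single bond and C9-C7 drops to a single bond, while C6-C9 rises to a double bond. In the aldehyde, C8-O2 drops to a single bond. The labelled equation is `F/[CH:3]=[CH:6]/[CH:9]=[CH2:7].C1CC1[CH:8]=[O:2]>>F[C@H:3]1[CH:6]=[CH:9][CH2:7][O:2][C@@H:8]1C1CC1`. The product `F[C@H:3]1[CH:6]=[CH:9][CH2:7][O:2][C@@H:8]1C1CC1` is a six-membered ring holding one oxygen atom and one double bond; the fluorine stands on C3 and the cyclopropyl group on the neighbouring C8. At the saddle point the reacting atoms form a ring of six atoms, and the arrangement is exo. The saddle point, the two reactants and the product were each optimised at B3LYP-D3(BJ)/def2-SVP in the gas phase; every other level enters as a single point on these same structures.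

How high does the saddle point stand above the two reactants, and how does that height depend on the level that evaluates it? One convention comes before any answer: unless something else is named, an energy here is an electronic energy at B3LYP-D3(BJ)/def2-SVP in the gas phase, and a barrier is counted from the separated molecules. For the geometry's own level the calculation gives a barrier in electronic energy above the separated molecules at B3LYP-D3(BJ)/def2-SVP in the gas phase that comes to 23.4 kcal/mol. The product side is described there by a reaction energy of -23.5 kcal/mol in electronic energy between the separate, relaxed molecules of the two sides at B3LYP-D3(BJ)/def2-SVP in the gas phase.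

What does the next level in the series give on these structures? The single points yield a barrier in electronic energy above the separated molecules at B3LYP/6-31G(d)//B3LYP-D3(BJ)/def2-SVP in the gas phase that comes to 30.1 kcal/mol. As for the shift, set against B3LYP-D3(BJ)/def2-SVP, B3LYP/6-31G(d)//B3LYP-D3(BJ)/def2-SVP raises the barrier, counted from the separated molecules, by 6.7 kcal/mol, both in electronic energy in the gas phase. The energy balance of the step is a reaction energy of -17.1 kcal/mol in electronic energy between the separate, relaxed molecules of the two sides at B3LYP/6-31G(d)//B3LYP-D3(BJ)/def2-SVP in the gas phase.

The remaining level is taken in the same way, and here the computed result is a barrier in electronic energy above the separated molecules at M06-2X/6-31G(d)//B3LYP-D3(BJ)/def2-SVP in the gas phase that comes to 24.9 kcal/mol. For the product side it returns a reaction energy of -30.2 kcal/mol in electronic energy between the separate, relaxed molecules of the two sides at M06-2X/6-31G(d)//B3LYP-D3(BJ)/def2-SVP in the gas phase. In the comparison with the geometry's own level, set against B3LYP-D3(BJ)/def2-SVP, M06-2X/6-31G(d)//B3LYP-D3(BJ)/def2-SVP raises the barrier, counted from the separated molecules, by 1.5 kcal/mol, both in electronic energy in the gas phase.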